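`CCOC(=O)[C:7]1=[CH:4][CH:5]=[C:8](C)[CH2:1][S:6](=O)(=O)[CH2:2]1`

Notes to self, structures first. S6 carries two oxygens and sits between two methylene carbons, C1 and C2. C2 is attached to C7, which bears the ethyl ester group. C1 is attached to C8, which bears the methyl group. C4 and C5 link C7 to C8. The reactant is a ring of seven members.

Drawn out, the reaction is `CCOC(=O)[C:7]1=[CH:4][CH:5]=[C:8](C)[CH2:1][S:6](=O)(=O)[CH2:2]1>>CCOC(=O)[C:7](/[CH:4]=[CH:5]\[C:8](C)=[CH2:1])=[CH2:2].O=[S:6]=O`.

As drawn, from left to right, this step is a cheletropic loss of sulfur dioxide from a 2,7-dihydrothiepine 1,1-dioxide to a hexa-1,3,5-triene whose middle double bond is cis along the chain.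

C1-S6 breaks and C2-S6 breaks. C7-C2 rises to a double bond, C1-C8 rises to a double bond, and C4-C5 rises to a double bond. C4-C7 drops to a single bond, and C8-C5 drops to a single bond.

The forecaster reasoned that the barrier depends on how well the growing triene can stay conjugated while the carbon-sulfur bonds stretch. It reasoned that the sulfone and the incipient allylic stabilization at C1 and C2 should make that stretching cheaper. The ester group on C7 and the methyl group on C8 were expected to stabilize the delocalized transition structure. The forecaster concluded that the barrier would sit below that of a five-membered ring of the same kind.

For the reaction energy, the forecaster reasoned that two fairly strong carbon-sulfur bonds would be traded for two new carbon-carbon pi bonds (a miscount, as the net gain from diene to triene is only one) and the double bonds of free sulfur dioxide. The extended triene carrying the ester was expected to pay back part of the cost. It expected a positive electronic reaction energy.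

Convention for these notes: energies are given in electronic energy at ωB97M-V/def2-TZVP//B3LYP-D3(BJ)/def2-SVP in the gas phase, unless something else is named, and a barrier is counted from the reactant at its lowest located minimum.

The calculation places the saddle point at a barrier of 37.8 kcal/mol in electronic energy above the reactant at its lowest located minimum at ωB97M-V/def2-TZVP//B3LYP-D3(BJ)/def2-SVP in the gas phase. The blind forecast of 27.0 kcal/mol for the barrier in electronic energy above the reactant at its lowest located minimum at ωB97M-V/def2-TZVP//B3LYP-D3(BJ)/def2-SVP in the gas phase was 10.8 kcal/mol too low.

Now up the ladder of energy kinds. The first rung is a barrier of 35.2 kcal/mol in electronic energy with zero-point energy above the reactant at its lowest located minimum at ωB97M-V/def2-TZVP//B3LYP-D3(BJ)/def2-SVP in the gas phase. Enthalpy comes next, with a barrier of 35.6 kcal/mol in enthalpy above the reactant at its lowest located minimum at ωB97M-V/def2-TZVP//B3LYP-D3(BJ)/def2-SVP in the gas phase.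

The free energy of activation is the free-energy difference between the saddle point and the reactant, the quantity that enters a rate expression.

The plain harmonic treatment yields a barrier of 34.6 kcal/mol in free energy (harmonic, 1 atm) above the reactant at its lowest located minimum at ωB97M-V/def2-TZVP//B3LYP-D3(BJ)/def2-SVP in the gas phase. Handling the low modes separately yields a barrier of 34.5 kcal/mol in free energy (low modes after Grimme, 1 atm) above the reactant at its lowest located minimum at ωB97M-V/def2-TZVP//B3LYP-D3(BJ)/def2-SVP in the gas phase. Switching the standard state on the harmonic treatment yields a barrier of 34.6 kcal/mol in free energy (harmonic, 1 M) above the reactant at its lowest located minimum at ωB97M-V/def2-TZVP//B3LYP-D3(BJ)/def2-SVP in the gas phase. The same switch with the low-mode handling yields a barrier of 34.5 kcal/mol in free energy (low modes after Grimme, 1 M) above the reactant at its lowest located minimum at ωB97M-V/def2-TZVP//B3LYP-D3(BJ)/def2-SVP in the gas phase.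

Where does the count start? The end of the path is a zero of its own, and from there the calculation has a barrier of 37.6 kcal/mol in electronic energy above the minimum at the reactant end of the path at ωB97M-V/def2-TZVP//B3LYP-D3(BJ)/def2-SVP in the gas phase.

Now where the step leads. The path ends with a reaction energy in electronic energy between the minima at the two ends of the path at ωB97M-V/def2-TZVP//B3LYP-D3(BJ)/def2-SVP in the gas phase that comes to 24.0 kcal/mol. A second level has a reaction energy in electronic energy between the minima at the two ends of the path at B3LYP-D3(BJ)/def2-SVP in the gas phase that comes to 13.7 kcal/mol. The separated products show a reaction energy in electronic energy between the separate, relaxed molecules of the two sides at ωB97M-V/def2-TZVP//B3LYP-D3(BJ)/def2-SVP in the gas phase that comes to 28.0 kcal/mol. The blind forecast of 6.0 kcal/mol for the reaction energy in electronic energy between the separate, relaxed molecules of the two sides at ωB97M-V/def2-TZVP//B3LYP-D3(BJ)/def2-SVP in the gas phase was 22.0 kcal/mol too low.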